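`CC(=O)[C:8]#[N+:7][O-:6].COC[C:9](C(F)F)=[O:4]`

The acetyl group sits on C8, the carbon of the nitrile oxide `CC(=O)[C:8]#[N+:7][O-:6]`, and C8 is triple-bonded to N7; N7 carries a formal positive charge and its neighbour O6 a formal negative one. In the ketone `COC[C:9](=[O:4])C(F)F`, the carbonyl carbon C9 bears a difluoromethyl group and a methoxymethyl group, and its double bond runs to O4. The labelled step is `CC(=O)[C:8]#[N+:7][O-:6].COC[C:9](C(F)F)=[O:4]>>COC[C@:9]1(C(F)F)[O:6][N:7]=[C:8](C(C)=O)[O:4]1`. The step drawn here, read from left to right, is a 1,3-dipolar cycloaddition of a nitrile oxide to a carbonyl group. The product `COC[C@:9]1(C(F)F)[O:6][N:7]=[C:8](C(C)=O)[O:4]1` is one molecule built from both partners, with a five-membered ring running C9, O6, N7, C8, O4. Two bonds form: C8-O4 joins the carbonyl oxygen to the nitrile oxide carbon, and O6-C9 joins the nitrile oxide oxygen to the carbonyl carbon. O4-C9 drops to a single bond. C8-N7 is drawn as a double bond on the product side. Every atom of both partners ends up in this product. Both formal charges are gone. C9 carries the two ring oxygens O4 and O6 beside its two side groups, and it is drawn as a stereocentre with one configuration. The energies are electronic, in the gas phase; only the level of the energy changes: the geometries are those of B3LYP-D3(BJ)/def2-SVP; reaction energies are differences between the separate, relaxed molecules of the two sides. This step's reaction energy is -41.9 kcal/mol at M06-2X/def2-TZVP and -43.6 kcal/mol at ωB97M-V/def2-TZVP; the shift is -1.7 kcal/mol. For this class (73 counted steps), the shift has a median of -2.1 kcal/mol, eight of ten from -2.7 kcal/mol to -1.2 kcal/mol; among those counted, this step lies inside that span. With a further step of this class in hand, take 2.1 kcal/mol off the value at M06-2X/def2-TZVP, and the result estimates its reaction energy at ωB97M-V/def2-TZVP, give or take 0.9 kcal/mol, as far as that span reaches from the median; what the margin covers is the shift's spread among the counted steps, not the error of either level. Applied to this step, the rule turns -41.9 kcal/mol into -44.0 kcal/mol (less 2.1 kcal/mol), where ωB97M-V/def2-TZVP gives -43.6 kcal/mol, a gap of 0.4 kcal/mol, inside the margin.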